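`C[S@+:2]([CH2:5][C:3](C1CC1)=[CH2:1])[CH2-:7]`

We start with what is drawn on the board. S2 carries a positive charge and three carbons: a methyl group, the methylene C7 with its negative charge, and the methylene C5. C5 is bonded to C3, which bears a cyclopropyl group and a double bond to the terminal methylene C1. Here is the step: `C[S@+:2]([CH2:5][C:3](C1CC1)=[CH2:1])[CH2-:7]>>C[S:2][CH2:7][CH2:1][C:3](C1CC1)=[CH2:5]`. As drawn, from left to right, this step is a [2,3]-sigmatropic rearrangement of an allylic sulfonium or ammonium ylide. We read off the changes: C1-C7 forms, C5-S2 breaks, C3-C5 rises to a double bond and C1-C3 drops to a single bond. At the transition state the reacting atoms form a ring of five atoms.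

How high should the barrier be? The forecaster reasoned that C7 would be a strong nucleophile and that the sulfonium would be a good leaving group. It thought the allylic frame would be preorganized for the cyclic geometry. It assumed no orbital penalty, and it expected a low barrier. The forecaster argued that the full separation of charge in the reactant would be costly without solvent. It expected a strongly negative reaction energy from collapse to a neutral thioether.

We now turn to the saddle point, and here the level is ωB97M-V/def2-TZVP//B3LYP-D3(BJ)/def2-SVP in the gas phase, energies are told in electronic energy and a barrier is measured from the reactant at its lowest located minimum, save where something else is named. The calculation finds a 6.5 kcal/mol barrier in electronic energy above the reactant at its lowest located minimum at ωB97M-V/def2-TZVP//B3LYP-D3(BJ)/def2-SVP in the gas phase. The blind forecast of 12.0 kcal/mol for the barrier in electronic energy above the reactant at its lowest located minimum at ωB97M-V/def2-TZVP//B3LYP-D3(BJ)/def2-SVP in the gas phase proved 5.5 kcal/mol too high.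

Let us walk through the kinds of energy on this one saddle point. Next on the board stands a 5.9 kcal/mol barrier in electronic energy with zero-point energy above the reactant at its lowest located minimum at ωB97M-V/def2-TZVP//B3LYP-D3(BJ)/def2-SVP in the gas phase. With enthalpy we write a 5.6 kcal/mol barrier in enthalpy above the reactant at its lowest located minimum at ωB97M-V/def2-TZVP//B3LYP-D3(BJ)/def2-SVP in the gas phase. The free energy comes out as a 6.4 kcal/mol barrier in free energy (harmonic, 1 atm) above the reactant at its lowest located minimum at ωB97M-V/def2-TZVP//B3LYP-D3(BJ)/def2-SVP in the gas phase. The standard state of a free energy for dissolved species is the reference concentration at which each species is counted, where a gas is counted at a reference pressure. Treating the low modes differently and changing the standard state, we write a 6.2 kcal/mol barrier in free energy (low modes after Grimme, 1 M) above the reactant at its lowest located minimum at ωB97M-V/def2-TZVP//B3LYP-D3(BJ)/def2-SVP in the gas phase.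

Now we keep the geometries and change the method: one set of structures, the saddle point and the minima on both sides as optimised at B3LYP-D3(BJ)/def2-SVP, gives a barrier in electronic energy above the reactant at its lowest located minimum in the gas phase of 2.1 kcal/mol at B3LYP-D3(BJ)/def2-SVP, 2.6 kcal/mol at B3LYP/6-31G(d), 5.0 kcal/mol at M06-2X/6-311+G(d,p), 6.0 kcal/mol at ωB97X-D/6-311+G(d,p) and 6.5 kcal/mol at ωB97M-V/def2-TZVP.

Last comes a continuum medium. Going from the gas phase to the SMD (solvation model based on density) continuum model of acetonitrile at B3LYP-D3(BJ)/def2-SVP, in electronic energy, moves the barrier, counted from the reactant at its lowest located minimum, by 0.3 kcal/mol: the two values count as about the same.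

Where does the step lead? The path ends with a reaction energy of -53.9 kcal/mol in electronic energy between the minima at the two ends of the path at ωB97M-V/def2-TZVP//B3LYP-D3(BJ)/def2-SVP in the gas phase. The blind forecast of -40.0 kcal/mol for the reaction energy in electronic energy between the reactant and the product, each at its lowest located minimum at ωB97M-V/def2-TZVP//B3LYP-D3(BJ)/def2-SVP in the gas phase proved 14.7 kcal/mol too high.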